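Two bonds have to break, and none has to form between atoms that are still unjoined, in the reaction as drawn: `CC(=O)O[C:4]1=[C:1](Cl)[C:2](=[O:6])[C:7](=[O:3])[O:9]1>>CC(=O)O[C:4]([C:1](Cl)=[C:2]=[O:6])=[O:9].[C-:7]#[O+:3]`. The step drawn here, read from left to right, is a loss of carbon monoxide from a furan-2,3-dione to an alpha-oxoketene.

The reactant is a five-membered ring of four carbons and one oxygen, running C4, C1, C2, C7, O9 and back to C4. C4 and C1 share the one carbon-carbon double bond of the ring. Beyond its two ring neighbours, C4 bears the acetoxy group, attached through its ester oxygen, and C1 bears a chlorine atom. C2 and C7 are neighbouring carbonyl carbons: C2 carries O6 and C7 carries O3. The ring oxygen O9 links C7 to C4. The only hydrogens in the molecule sit on the methyl group of the acetoxy unit, well outside the ring.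

The two bonds that break are O9-C7 and C7-C2, which are both of the ring bonds at C7. That cuts C7 out of the ring and leaves it with O3 as its one partner. C7-O3, a double bond in the reactant, is the triple bond of carbon monoxide in the product. The other product is an open chain. In it, O9-C4 rises to a double bond, so that C4 is now a carbonyl carbon that still bears the acetoxy group. C1-C4 drops to a single bond, and C2-C1 rises to a double bond. C1 keeps its chlorine atom, and C2, still carrying O6, is the central carbon of the new ketene unit.

Both barriers count from the reactant at its lowest located minimum, at B3LYP-D3(BJ)/def2-SVP in the gas phase, with geometries and harmonic frequencies of that level; in this class one molecule passes through the saddle point. Zero-point energy is what a molecule's vibrations keep at absolute zero; a barrier takes in its change from starting point to saddle point. The barrier goes from 22.8 kcal/mol in electronic energy to 20.2 kcal/mol with zero-point energy: by -2.6 kcal/mol. 313 reactions of the class are counted: their median correction is -2.8 kcal/mol, and four of five run from -3.0 kcal/mol to -2.5 kcal/mol. Taking 2.8 kcal/mol off the electronic barrier of each of these reactions gave the one with zero-point energy to within 0.3 kcal/mol in at least four cases in five: the margin to keep. Here: 20.0 kcal/mol with the median correction, 20.2 kcal/mol by the calculation: 0.2 kcal/mol apart, inside the margin.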